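`CCC(=O)[C:6]1=[C:10](C#N)[C:5](=[O:4])[C:8](=[O:9])[O:3]1`

Two bonds have to break, O3-C8 and C8-C5, and no bond between new partners is drawn in `CCC(=O)[C:6]1=[C:10](C#N)[C:5](=[O:4])[C:8](=[O:9])[O:3]1>>CCC(=O)[C:6]([C:10](C#N)=[C:5]=[O:4])=[O:3].[C-:8]#[O+:9]`. As drawn, from left to right, this step is a loss of carbon monoxide from a furan-2,3-dione to an alpha-oxoketene. The reactant is a five-membered ring of O3, C6, C10, C5 and C8, with a propanoyl group on C6 and a cyano group on C10. C5 carries O4 and C8 carries O9 as carbonyl oxygens, and C6 and C10 share the ring double bond. Once both bonds at C8 are broken, C8 and O9 leave as carbon monoxide, and C8-O9 rises to a triple bond. O3 stays on C6, and O3-C6 rises to a double bond. C10-C6 drops to a single bond, while C5-C10 rises to a double bond. C5 then belongs to the ketene unit, bonded to O4 and C10, and the ring is open.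

The saddle point and the minima on both sides were optimised at B3LYP-D3(BJ)/def2-SVP in gas phase, and every other level in this paragraph is a single point on those geometries. How high is the saddle point, what separates the two sides in energy, and how far do these numbers differ from level to level? For the numbers, what follows is electronic energy at B3LYP-D3(BJ)/def2-SVP in the gas phase, with each barrier counted from the reactant at its lowest located minimum, wherever nothing else is named. The calculation gives a barrier of 27.5 kcal/mol above the reactant at its lowest located minimum, in electronic energy at B3LYP-D3(BJ)/def2-SVP in the gas phase. The two sides of the step are separated by a reaction energy that comes to 13.7 kcal/mol between the separate, relaxed molecules of the two sides, in electronic energy at B3LYP-D3(BJ)/def2-SVP in the gas phase.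

What do other basis sets give for this saddle point? One single point yields a barrier of 26.2 kcal/mol above the reactant at its lowest located minimum, in electronic energy at B3LYP-D3(BJ)/6-31G(d)//B3LYP-D3(BJ)/def2-SVP in the gas phase. Here, in electronic energy in the gas phase, the change from B3LYP-D3(BJ)/def2-SVP to B3LYP-D3(BJ)/6-31G(d)//B3LYP-D3(BJ)/def2-SVP lowers the barrier, counted from the reactant at its lowest located minimum, by 1.3 kcal/mol. For the two sides, this level has a reaction energy that comes to 13.6 kcal/mol between the separate, relaxed molecules of the two sides, in electronic energy at B3LYP-D3(BJ)/6-31G(d)//B3LYP-D3(BJ)/def2-SVP in the gas phase. A further basis set brings a barrier of 24.0 kcal/mol above the reactant at its lowest located minimum, in electronic energy at B3LYP-D3(BJ)/def2-TZVP//B3LYP-D3(BJ)/def2-SVP in the gas phase. Set beside the starting value, in electronic energy in the gas phase, the change from B3LYP-D3(BJ)/def2-SVP to B3LYP-D3(BJ)/def2-TZVP//B3LYP-D3(BJ)/def2-SVP lowers the barrier, counted from the reactant at its lowest located minimum, by 3.5 kcal/mol. The two sides of the step now stand at a reaction energy that comes to 6.9 kcal/mol between the separate, relaxed molecules of the two sides, in electronic energy at B3LYP-D3(BJ)/def2-TZVP//B3LYP-D3(BJ)/def2-SVP in the gas phase.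

What do levels with functionals of another name give on the same structures? The next single point has a barrier of 25.5 kcal/mol above the reactant at its lowest located minimum, in electronic energy at M06-2X/6-311+G(d,p)//B3LYP-D3(BJ)/def2-SVP in the gas phase. For this entry, in electronic energy in the gas phase, the change from B3LYP-D3(BJ)/def2-SVP to M06-2X/6-311+G(d,p)//B3LYP-D3(BJ)/def2-SVP lowers the barrier, counted from the reactant at its lowest located minimum, by 2.0 kcal/mol. Its value for the two sides is a reaction energy that comes to 6.5 kcal/mol between the separate, relaxed molecules of the two sides, in electronic energy at M06-2X/6-311+G(d,p)//B3LYP-D3(BJ)/def2-SVP in the gas phase. The remaining single point has a barrier of 27.6 kcal/mol above the reactant at its lowest located minimum, in electronic energy at ωB97X-D/6-311+G(d,p)//B3LYP-D3(BJ)/def2-SVP in the gas phase. For this last entry, in electronic energy in the gas phase, the change from B3LYP-D3(BJ)/def2-SVP to ωB97X-D/6-311+G(d,p)//B3LYP-D3(BJ)/def2-SVP moves the barrier, counted from the reactant at its lowest located minimum, by 0.1 kcal/mol: the two values count as about the same. Its value for the two sides is a reaction energy that comes to 8.3 kcal/mol between the separate, relaxed molecules of the two sides, in electronic energy at ωB97X-D/6-311+G(d,p)//B3LYP-D3(BJ)/def2-SVP in the gas phase.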